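How close can someone get to this transition state with only the drawn structures to go on?

Let us start with what the forecaster had in front of it. It could see the structures, the bonds that change, the level, the medium and the question put to it, and it could see no number from the calculation. The step it faced is `Clc1cccc([N:4]=[N+:3]=[N-:9])c1.O=C(C(F)(F)F)[CH:5]=[CH2:6]>>O=C(C(F)(F)F)[C@@H:5]1[N:4](c2cccc(Cl)c2)[N:3]=[N:9][CH2:6]1`. The step drawn here, read from left to right, is a 1,3-dipolar cycloaddition of an azide to an alkene. Partner A is `[N-:9]=[N+:3]=[N:4]c1cccc(Cl)c1`, which bears N3, N4 and N9, and partner B is `[CH2:6]=[CH:5]C(=O)C(F)(F)F`, which bears C5 and C6.

Take the drawing slowly, atom by atom. The azide is a chain of three nitrogens, N4, N3 and N9, with N4 tied to the aryl ring that bears the chlorine and N9 at the free end. The alkene has C5, which carries the carbonyl group with its trifluoromethyl group, and C6, the methylene end. Two bonds form, N4-C5 and N9-C6, and the product carries a five-membered ring made of N4, N3, N9, C6 and C5. C5-C6 drops to a single bond, and N4-N3 drops to a single bond. Those are facts of the drawing, and anyone can read them.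

The forecaster reasoned from the groups outward. The forecaster reasoned that the trifluoromethyl ketone would pull density out of the double bond and would leave C6 as the most electrophilic site. It mistook N9 for the most nucleophilic atom of the azide, which is in fact the substituted nitrogen N4, and reasoned from there that the filled orbital of the azide should feed the empty orbital of the alkene. It expected N9-C6 to be the shorter forming bond at the saddle point and N4-C5 to be the longer one. The forecaster judged the electronic complementarity to be good, and it thought the barrier should still carry the cost of bending the azide and twisting the alkene. The forecaster concluded that the transition state would sit on the early side of the path, since both new bonds should still be long and the carbon substituents should be only partly pyramidalized. It guessed one figure for the barrier and one length for each of the two forming bonds.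

Now we can open the calculation and take one thing at a time, beginning with the two forming bonds. At the free end of the azide the optimised structure has N9-C6 at 1.95 Å at the transition state. The forecast of 2.08 Å for N9-C6 is 0.13 Å longer than the calculated value and counts as a hit. For the nitrogen that bears the aryl ring, the saddle point shows N4-C5 at 2.21 Å. The forecast of 2.32 Å for N4-C5 is 0.11 Å longer than the calculated value and counts as a hit. For scale, the ring in the product has N4-C5 at 1.46 Å at the product end of the path and N9-C6 at 1.48 Å.

The look of the transition state comes next, and for that bond orders are Wiberg bond orders in the IAO basis and charges are IAO charges, at B3LYP-D3(BJ)/def2-SVP. The two new bonds show N9-C6 with a bond order of 0.48 at the transition state and N4-C5 with a bond order of 0.29. The two drawn double bonds that end up single show N4-N3 with a bond order of 1.41 and C5-C6 with a bond order of 1.42. Put on a common scale, N9-C6 stands at 48% of its change in bond order, and N4-C5 stands at 30% of its change in bond order. The two forming bonds have made 39% of their change in bond order on average. The blind forecast that the transition state would be early holds: the transition state is early.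

Energies remain, and energies are given in electronic energy at ωB97M-V/def2-TZVP//B3LYP-D3(BJ)/def2-SVP in the gas phase and a barrier is counted from the separated molecules, unless something else is named. Between the two ends of the step stands a reaction energy of -26.9 kcal/mol in electronic energy between the separate, relaxed molecules of the two sides at ωB97M-V/def2-TZVP//B3LYP-D3(BJ)/def2-SVP in the gas phase. Next, split the climb into its parts. The 23.4 kcal/mol of electronic energy to distort partner A, the 8.5 kcal/mol of electronic energy to distort partner B and the electronic interaction energy of -22.5 kcal/mol between them add up to the barrier of 9.4 kcal/mol in electronic energy above the separated molecules at B3LYP-D3(BJ)/def2-SVP in the gas phase. The surrounding medium is the following question. The barrier, counted from the separated molecules, rises by 1.5 kcal/mol on the way from the gas phase into a conductor-like polarizable continuum model of acetonitrile, at B3LYP-D3(BJ)/def2-SVP, in electronic energy. The barrier, counted from the separated molecules, moves by 0.8 kcal/mol on the way from the gas phase into a conductor-like polarizable continuum model of toluene, at B3LYP-D3(BJ)/def2-SVP, in electronic energy: the two values count as about the same. Now comes the height of the saddle point itself, level by level. The barrier in electronic energy above the separated molecules in the gas phase, always with the saddle point and the minima on both sides as optimised at B3LYP-D3(BJ)/def2-SVP, comes to 9.4 kcal/mol at B3LYP-D3(BJ)/def2-SVP, 14.8 kcal/mol at M06-2X/6-311+G(d,p), 18.7 kcal/mol at M06-2X/def2-TZVP, 15.7 kcal/mol at ωB97X-D/6-311+G(d,p) and 16.7 kcal/mol at ωB97M-V/def2-TZVP. The blind forecast of 15.5 kcal/mol for the barrier in electronic energy above the separated molecules at ωB97M-V/def2-TZVP//B3LYP-D3(BJ)/def2-SVP in the gas phase lies 1.2 kcal/mol under the calculated value and counts as a hit.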